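`C/[N:3]=[C:8](\C(F)(F)F)[CH-:6][N+:9]#[C:5]C1CC1`

A methyl group on N3, a trifluoromethyl group on C8 and a cyclopropyl ring on C5 stand at the reacting atoms in `C/[N:3]=[C:8](\C(F)(F)F)[CH-:6][N+:9]#[C:5]C1CC1>>C[n:3]1[c:8](C(F)(F)F)[cH:6][n:9][c:5]1C1CC1`. As drawn, from left to right, this step is a ring closure of a C-imidoyl nitrile ylide to an imidazole. The reactant `C/[N:3]=[C:8](/[CH-:6][N+:9]#[C:5]C1CC1)C(F)(F)F` is an open chain of five atoms. N3 has a double bond to C8, and C8 has a single bond to C6, the carbon that carries one hydrogen and the formal negative charge. C6 is joined to N9, the nitrogen with the formal positive charge, and N9 has a triple bond to C5. N3 and C5, the two ends of this chain, are the atoms that meet. C5-N3 forms and closes a five-membered ring. C8-N3 drops to a single bond, C6-C8 rises to a double bond, and C5-N9 drops from a triple to a double bond. The product `C[n:3]1[c:8](C(F)(F)F)[cH:6][n:9][c:5]1C1CC1` carries no formal charges; N3 now bears the methyl group, C8 and C5, while C5 bears N3, N9 and the cyclopropyl ring. Electronic energies in the gas phase, barriers from the reactant at its lowest located minimum; both levels on geometries from B3LYP-D3(BJ)/def2-SVP. This step's barrier is 1.9 kcal/mol at B3LYP-D3(BJ)/def2-SVP and 1.7 kcal/mol at B3LYP-D3(BJ)/def2-TZVP: it moves by -0.2 kcal/mol. In its class 77 steps are computed alike, median move +0.3 kcal/mol; the middle eight tenths reach from -0.1 kcal/mol to +0.8 kcal/mol: this step lies under the lower end of that span. The class's median move, +0.3 kcal/mol, is slight, and the allowance is what counts; the barrier at B3LYP-D3(BJ)/def2-TZVP of a next step computed alike is estimated by its barrier at B3LYP-D3(BJ)/def2-SVP with the class's median added, give or take 0.5 kcal/mol: the sum lay that near in eight of ten or more of the steps counted. The bare distance between this step's two barriers is 0.2 kcal/mol; after the median is added the sum, 2.2 kcal/mol, stands 0.5 kcal/mol away, within the allowance; on this step the median added makes the miss larger, not smaller; the allowance is the longer of the span's two sides from the median, so a step beyond the end nearer the median can still lie within the allowance. None of the 77 steps counted is this step.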